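Each reacting atom in `Fc1ccc([N:9]=[N+:2]=[N-:3])cc1.CS[C:4]#[C:7]C>>CS[c:4]1[n:3][n:2][n:9](-c2ccc(F)cc2)[c:7]1C` has its own surroundings: N9 bears a para-fluorophenyl ring, C4 a methylthio group and C7 a methyl group, while N3 is bonded to N2 alone.

The step drawn here, read from left to right, is a 1,3-dipolar cycloaddition of an azide to an alkyne.

What are the two molecules? `[N-:3]=[N+:2]=[N:9]c1ccc(F)cc1` is an aryl azide, a chain of three nitrogens in the order N9, N2, N3, with the formal positive charge on N2 and the formal negative charge on N3; the fluorine stands para to N9 on the benzene ring. `C[C:7]#[C:4]SC` is an internal alkyne, and its triple bond is C7-C4.

Which atoms join? Two bonds form, N9-C7 and N3-C4: the methyl-bearing alkyne carbon meets the aryl-bearing nitrogen, and the sulfur-bearing alkyne carbon meets the terminal nitrogen.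

What becomes of the bonds already there? C7-C4, drawn triple in the alkyne, is a ring bond in the product, and N2-N3 is a ring bond there as well. The formal charges on N2 and N3 are gone.

What is the product? `CS[c:4]1[n:3][n:2][n:9](-c2ccc(F)cc2)[c:7]1C` is a triazole, a five-membered ring of three nitrogens and two carbons. The methyl group on C7 and the aryl ring on N9 stand on adjacent atoms, and the methylthio group on C4 stands next to N3.

Nothing was optimised in a solvent model: the gas-phase geometries are kept, and the energy in such a model is computed on them as they are; barriers are told in electronic energy, at B3LYP-D3(BJ)/def2-SVP; every barrier is taken from the separated molecules.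

This step's barrier stands at 14.5 kcal/mol in the gas phase and at 15.2 kcal/mol in a conductor-like polarizable continuum model of toluene; that makes a shift of +0.7 kcal/mol.

Across the 486 steps counted in this class, the shifts centre on a median of +1.1 kcal/mol, with eight of ten inside +0.6 kcal/mol to +1.7 kcal/mol; this step is one of the counted; it lies within that span.

If a further step of this class is in question, add 1.1 kcal/mol to its barrier in the gas phase to estimate the one in the conductor-like model of toluene; the margin on that is 0.6 kcal/mol, the span's greatest distance from the median; such a margin leaves the continuum model's own error aside; more than half of the median shift is margin here (0.6 kcal/mol of 1.1 kcal/mol): the direction carries to a further step, the size much less so.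

With this step's own numbers the rule reads 14.5 kcal/mol plus 1.1 kcal/mol, or 15.6 kcal/mol, and the calculation in the conductor-like model of toluene has 15.2 kcal/mol, a distance of 0.4 kcal/mol, inside the margin; had nothing been added, 0.7 kcal/mol would lie between the two.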